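What sits on the reacting atoms of `CC(C)(c1ccoc1)[C:8]#[CH:1].C[BH:3]C>>CC(C)(c1ccoc1)/[CH:8]=[CH:1]/[B:3](C)C`?

As drawn, from left to right, this step is a hydroboration of an alkyne by a free monomeric borane, boron and hydrogen adding to one side over four centres.

On the alkyne, C1 is the terminal carbon and carries one hydrogen. C8, the other end of the triple bond, carries a carbon with two methyl groups. That same carbon also holds a five-membered furan ring, joined through a ring carbon that is not bonded to the ring oxygen.

What is the second molecule? It is dimethylborane: B3 carries two methyl groups and H3, and has three bonds in all.

Which bonds are new on the product side, and which are gone? C1-B3 forms and C8-H3 forms, while B3-H3 breaks, as H3 passes from B3 to C8. The C1-C8 triple bond of the alkyne stands as a double bond in the product.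

What does each end of that double bond carry in the product `C[B:3](C)/[CH:1]=[CH:8]/C(C)(C)c1ccoc1`? C1 has its original hydrogen and the dimethylboryl group. C8 has the former H3 and the carbon with the two methyl groups and the furan ring. B3 and that carbon are drawn on opposite sides of the double bond.

All energies are electronic energies in the gas phase; each reaction energy is taken between the separate, relaxed molecules of the two sides; one set of geometries, optimised at B3LYP-D3(BJ)/def2-SVP, serves both levels.

This step's reaction energy is -54.9 kcal/mol at B3LYP-D3(BJ)/def2-SVP and -51.1 kcal/mol at ωB97M-V/def2-TZVP: a shift of +3.8 kcal/mol.

For this class (104 counted steps), the median shift is +3.6 kcal/mol, with eight of ten between +2.8 kcal/mol and +4.4 kcal/mol; this step is among those counted and lies inside that span.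

As to a further step of the class, its reaction energy at B3LYP-D3(BJ)/def2-SVP plus 3.6 kcal/mol stands for the one at ωB97M-V/def2-TZVP, with a margin of 0.8 kcal/mol (how far that span reaches from its median); the margin tells how well the one level can stand in for the other in this class, not how accurate either is.

Worked on this step, -54.9 kcal/mol plus 3.6 kcal/mol makes -51.3 kcal/mol, against -51.1 kcal/mol at ωB97M-V/def2-TZVP; the two values lie 0.2 kcal/mol apart, inside the margin.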